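Notes to self on the ethanol plus amidine-type imine step, `C[CH2:3][OH:7].[H]/[N:4]=[CH:1]/N(N)N>>C[CH:3]=[O:7].NN(N)[CH2:1][NH2:4]`. Start with what is drawn. In `C[CH2:3][OH:7]`, C3 carries a methyl group, the hydrogen H3 and the hydroxyl oxygen O7, and O7 carries H7. In `[H]/[N:4]=[CH:1]/N(N)N`, C1 is doubly bonded to N4, which has one hydrogen of its own, and C1 is also bonded to a nitrogen that bears two amino groups. The products are `CC=O` and `NCN(N)N`.

Bookkeeping of the bonds. H3-C1 forms and H7-N4 forms. C3-H3 breaks and O7-H7 breaks. C3-O7 rises to a double bond, and C1-N4 drops to a single bond. The reacting atoms C1, H3, C3, O7, H7 and N4 make up a ring of six atoms at the transition state.

What would one expect from the structures alone? The forecaster reasoned that H7 is an acidic hydroxyl proton facing a nitrogen lone pair, so its transfer should be the easy part and should go first. The forecaster argued that H3 has to leave as a hydride-like unit, which would put positive character on C3. It reasoned that the lone pairs of the nitrogen substituent on C1 feed into that carbon, so C1 should take up H3 poorly and the new bond H3-C1 should come after the change in O7-H7. The forecaster thought that two sigma bonds breaking in one ring would be costly, and that the nature of C1 would add to the cost. The forecaster assumed a step close to thermoneutral, so the transition state was expected to be central. A single passage was expected, uneven in its timing but with no separate second stage.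

Now the computed path, reactant end to product end. Conventions, once: energies are given in electronic energy at B3LYP-D3(BJ)/def2-SVP in the gas phase, unless something else is named, and a barrier is counted from the complex of the two partners; the charges are IAO charges and the bond orders are of Wiberg's kind, in the IAO basis.

The place to look near the start of the stretch is H7, between O7 and N4, set against H3, between C3 and C1: 24% into the stretch of the path in which the bonds change, the electronic energy at B3LYP-D3(BJ)/def2-SVP in the gas phase stands at 28.1 kcal/mol above the complex of the two partners; H3-C1 is 1.79 Å long (bond order 0.10), H7-N4 is 1.25 Å long (0.48), C3-H3 is 1.13 Å long (0.83), O7-H7 is 1.30 Å long (0.42).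

Sequence of the two hydrogens: the blind forecast that O7-H7 would change before H3-C1 along the path holds: along the path O7-H7 changes before H3-C1. For the two bonds to H7, along the path O7-H7 and H7-N4 change together.

Next question is where the top of the path sits. In the calculation, the transition state lies at 51% of the stretch of the path in which the bonds change. As to how that counts, the blind forecast that the transition state would be central does not hold: judged by how far the bond changes have come, the transition state is late.

How high is the top? The path's own level has a barrier in electronic energy above the complex of the two partners at B3LYP-D3(BJ)/def2-SVP in the gas phase that comes to 37.2 kcal/mol. A single point on the same geometry yields a barrier in electronic energy above the complex of the two partners at ωB97M-V/def2-TZVP//B3LYP-D3(BJ)/def2-SVP in the gas phase that comes to 41.3 kcal/mol. On the height, the blind forecast of 37.0 kcal/mol for the barrier in electronic energy above the complex of the two partners at B3LYP-D3(BJ)/def2-SVP in the gas phase came out 0.2 kcal/mol too low, which counts as a hit.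

The blind forecast that the path would run in one stage holds: the path runs in one stage.

What remains is the product end, where both hydrogens are to be checked against their new partners C1 and N4 and their old ones C3 and O7: 99% into the stretch of the path in which the bonds change, the electronic energy at B3LYP-D3(BJ)/def2-SVP in the gas phase stands at 24.0 kcal/mol above the complex of the two partners; H3-C1 is 1.15 Å long (bond order 0.85), H7-N4 is 1.02 Å long (0.87), C3-H3 is 1.92 Å long (0.06), O7-H7 is 1.86 Å long (0.05).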